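`[N-:9]=[N+:5]=[O:7].COB(OC)[CH:4]=[CH2:2]>>COB(OC)[C@@H:4]1[N:9]=[N:5][O:7][CH2:2]1`

`[N-:9]=[N+:5]=[O:7].C1CC1[CH:4]=[CH2:2]>>C1CC1[C@@H:4]1[N:9]=[N:5][O:7][CH2:2]1`

The two reactions drawn here belong to one class: read from left to right, each is a 1,3-dipolar cycloaddition of nitrous oxide to an alkene.

Both reactions start from the same partner, nitrous oxide, a chain of three atoms with N9 at one end, N5 in the middle and O7 at the other end. As drawn, N5 carries the plus charge and N9 the minus charge. The reacting part of the alkene is also the same in both: a methylene end, C2, double-bonded to C4, which carries one hydrogen and the group. In the dimethoxyboryl member and the cyclopropyl member alike, two bonds form, O7-C2 and N9-C4. Neither reaction is drawn with a bond breaking outright. C2-C4 drops to a single bond, and O7-N5 drops to a single bond. The one thing changed is the group on C4. In the dimethoxyboryl member it is a boron atom bonded directly to C4 and carrying two methoxy groups. In the cyclopropyl member it is a three-membered carbon ring joined to C4 through one of its ring carbons. Either way, the group sits directly on a reacting atom, one that takes a new bond. Each product is a neutral five-membered ring running C4, N9, N5, O7, C2 and back to C4, with a double bond between N9 and N5 and the group still on C4.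

No structure is optimised anew for the other kind of energy: geometries and harmonic frequencies are those of B3LYP-D3(BJ)/def2-SVP; a gap is called only where it is larger than 1.0 kcal/mol; a barrier means, for both members, the height above the separated molecules; the level B3LYP-D3(BJ)/def2-SVP and the gas phase apply to every barrier here; the zero-point-corrected energy is the electronic energy plus the zero-point energy of the harmonic vibrations.

The barriers in electronic energy are 20.1 kcal/mol for the dimethoxyboryl member and 24.8 kcal/mol for the cyclopropyl member, a gap of 4.7 kcal/mol with the dimethoxyboryl member as the lower.

The dimethoxyboryl member's barrier stands at 21.3 kcal/mol and the cyclopropyl member's at 25.9 kcal/mol in the zero-point-corrected energy; the gap is 4.6 kcal/mol, and the lower barrier is the dimethoxyboryl member's.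

Between electronic energy and the zero-point-corrected energy the two barriers move by +1.2 kcal/mol (the dimethoxyboryl member) and +1.1 kcal/mol (the cyclopropyl member); the gap between the two, counted as the cyclopropyl member's barrier less the dimethoxyboryl member's, changes from +4.7 kcal/mol to +4.6 kcal/mol, by 0.1 kcal/mol.

For the 107 pairs counted in this class, which 124 reactions make up, the median size of a barrier's move is 1.0 kcal/mol, that of a gap's move 0.1 kcal/mol; 0.2 kcal/mol or less is the move of eight gaps in ten; counted over the 56 pairs whose gap is called in electronic energy: the same order in the zero-point-corrected energy in 54, the other order in none, too close to call in 2; the count takes in this pair too.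

With a further pair of the class in view, the estimate of the gap in the zero-point-corrected energy is the gap in electronic energy, to within 0.2 kcal/mol in eight cases of ten; a barrier by itself moves by 1.0 kcal/mol in the median, at least twice as far as a gap (0.1 kcal/mol); none of these numbers says how accurate the harmonic treatment is.

The gap of this pair moves by 0.1 kcal/mol, which lies within the 0.2 kcal/mol that covers eight cases of ten; the order of the two holds, with the dimethoxyboryl member the lower in electronic energy as in the zero-point-corrected energy.

How often such an estimate holds was counted on some computed cases of the class; for further cases it may hold less often.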